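Take the step `C[N:4](CC#N)[CH3:5]>>C[NH+:4](CC#N)[CH2-:5]`, where N4-H5 has to be made and C5-H5 has to be broken. In this step, as in every member of its class, a hydrogen-nitrogen bond forms and a carbon-hydrogen bond breaks; the members are steps that start from one molecule, all from two public data sets and recomputed here. For the class it counts which bonds change and which of them share an atom, nothing else in the molecule; no member has more than 9 non-hydrogen atoms. The starting molecule, `C[N:4]([CH3:5])CC#N`, is a small tertiary amine with no formal charge on any atom. N4 is the amine nitrogen, and it carries three carbon groups: a plain methyl group, a cyanomethyl group, and the methyl group whose carbon is C5. The cyanomethyl group is a methylene carbon joined to a cyano group. N4 has no hydrogen on it in the reactant. C5 carries three hydrogens, and H5 is one of them. C5 is bonded directly to N4, and no acid or base is drawn in this step: H5 starts on one of these two neighbouring atoms and ends on the other, inside the one molecule. What is new in the product, `[CH2-:5][NH+:4](C)CC#N`, is the N4-H5 bond. N4 now bears a hydrogen and three carbons, with a formal positive charge, and C5 now bears two hydrogens, with a formal negative charge. These two formal charges sit on neighbouring atoms and cancel, which gives a neutral molecule overall. The geometries come from B3LYP-D3(BJ)/def2-SVP; the barriers, electronic energies in the gas phase, count from the minimum at the reactant end of the path. At B3LYP/def2-SVP this step's barrier is 84.0 kcal/mol, at B3LYP-D3(BJ)/def2-SVP 83.6 kcal/mol: a move by -0.4 kcal/mol. In its class, 223 steps computed alike, the same change comes to -0.2 kcal/mol in the median and to between -0.6 kcal/mol and +0.2 kcal/mol in eight of ten: this step lies inside that span. A small median move, -0.2 kcal/mol: the allowance is what to mind; what carries over to a next step computed alike is the barrier at B3LYP/def2-SVP plus the class's median, with an allowance of 0.4 kcal/mol, as an estimate of the barrier at B3LYP-D3(BJ)/def2-SVP: it held in eight of ten or more of these steps. Two distances for this step: 0.4 kcal/mol between its barriers at B3LYP/def2-SVP and at B3LYP-D3(BJ)/def2-SVP as they stand, 0.2 kcal/mol once the median is added (83.8 kcal/mol): the latter is within the allowance. This step is itself among the 223 steps counted.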